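`C[B:4](C)[C@H:6]1[CH:5]=[CH:9][CH:7]=[C:1]1c1cccc(Cl)c1>>C[B:4](C)[C@@H:5]1[CH:6]=[C:1](c2cccc(Cl)c2)[CH:7]=[CH:9]1`

`C[B:4](C)[C@H:6]1[CH:5]=[CH:9][CH:7]=[C:1]1C1CC1>>C[B:4](C)[C@@H:5]1[CH:6]=[C:1](C2CC2)[CH:7]=[CH:9]1`

One class holds both reactions shown: taken from left to right as drawn, either one is a [1,5]-sigmatropic shift of a boryl group around a cyclopentadiene ring.

The 3-chlorophenyl member and the cyclopropyl member differ in one group, the one on C1: a 3-chlorophenyl ring in the 3-chlorophenyl member and a three-membered cyclopropyl ring in the cyclopropyl member. Each left-hand side is a cyclopentadiene whose ring runs C6, C5, C9, C7, C1 and back to C6. A dimethylboryl group, with its boron atom B4, is attached at C6, a ring carbon that also carries a hydrogen and has no ring double bond. Each right-hand side is an isomer of its left-hand side and is again a cyclopentadiene with a dimethylboryl group. In both members, the right-hand side has the new bond B4-C5, and B4-C6 is gone. C6-C1 rises to a double bond, as does C9-C7. C5-C9 drops to a single bond, as does C7-C1. On the right-hand side, C5 is therefore the ring carbon with a hydrogen, the boron and no ring double bond. The changed group is bonded to C1 on both sides, so it sits on an atom whose ring bonds C6-C1 and C7-C1 change. C1 is next to C6, and C6 stands between C1 and C5.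

Lower means further towards the negative; at 1.0 kcal/mol or less apart, two reaction energies are too close to call; the reaction energies compared come from the single level B3LYP-D3(BJ)/def2-SVP, for the gas phase; neither kind of energy has structures of its own: structures and harmonic frequencies are those of B3LYP-D3(BJ)/def2-SVP; one definition serves both members: right-hand side less left-hand side, taken between the reactant and the product, each at its lowest located minimum; in the zero-point-corrected energy each molecule's electronic energy is raised by the zero-point energy of its harmonic vibrations.

For the reaction energy in electronic energy the calculation returns 2.6 kcal/mol for the 3-chlorophenyl member and 1.1 kcal/mol for the cyclopropyl member; the difference comes to 1.5 kcal/mol, and the lower value belongs to the cyclopropyl member.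

The 3-chlorophenyl member has a reaction energy of 2.6 kcal/mol in the zero-point-corrected energy, the cyclopropyl member one of 1.1 kcal/mol; the two differ by 1.5 kcal/mol, with the cyclopropyl member the lower.

The difference, the cyclopropyl member's reaction energy less the 3-chlorophenyl member's, is itself a reaction energy: that of a formal exchange, the cyclopropyl member's reaction run forwards and the 3-chlorophenyl member's run backwards.

The shifts from electronic energy to the zero-point-corrected energy are 0.0 kcal/mol (the 3-chlorophenyl member) and 0.0 kcal/mol (the cyclopropyl member); the difference is -1.5 kcal/mol both times: unchanged to the tenth.

Within the class (65 counted pairs from 50 reactions), a reaction energy shifts by 0.1 kcal/mol in the median, a difference by 0.1 kcal/mol (sizes only); eight in ten differences change by 0.3 kcal/mol at most; a lower member can be named in electronic energy in 47 pairs: in the zero-point-corrected energy the same member is lower in 47, the other in none, and the call is too close in none; this pair is part of that count.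

For a pair of the class that was not counted, take the difference in the zero-point-corrected energy to be its value in electronic energy: within 0.3 kcal/mol of that value eight times out of ten; of the 47 ranked pairs the ranking survives in 47; in this class one reaction energy alone shifts no more than a difference changes: 0.1 kcal/mol against 0.1 kcal/mol in the median; the accuracy of the harmonic treatment is not what these counts test.

In this pair the difference is the same to the tenth at both settings, within the rule's 0.3 kcal/mol; in electronic energy as in the zero-point-corrected energy, the lower reaction energy belongs to the cyclopropyl member.

How often such an estimate holds was counted on some computed cases of the class; for further cases it may hold less often.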